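Notes to self on a pair of fragmentations. Start from the drawing of the methyl member, `C[C:4](C)([CH3:6])[CH2:9][CH:2]=[O:3]>>C[C:4](C)=[CH2:6].[OH:3][CH:2]=[CH2:9]`. The aldehyde oxygen O3 sits at one end of a chain, the hydrogen H6 on the methyl carbon C6 at the other, and the quaternary carbon C4 lies between them. O3-H6 forms, C6-H6 breaks and C4-C9 breaks. The reacting atoms form a ring of six atoms at the transition state. The products are the enol `C=CO` and the alkene `C=C(C)C`.

The second reactant is `C=N[C:4](C)([CH3:6])[CH2:9][CH:2]=[O:3]`. One methyl group on C4 is replaced by a methylideneamino group, bound through its nitrogen. The changed group therefore sits directly on an atom that gives up a bond, and everything else in the skeleton stays as drawn.

What would one say from the structures alone? The forecaster reasoned that a methyl group would have almost no electronic say in the pi bond growing at C4. It reasoned that the nitrogen lone pair could donate into that growing double bond, and that this delocalisation would be missing in the saturated reactant. The forecaster argued that the same lone pair should also help the partial cleavage of the bond leaving C4. The forecaster expected the methylideneamino member to have the lower barrier, with a gap that would be noticeable.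

For all energies below, the level is ωB97M-V/def2-TZVP//B3LYP-D3(BJ)/def2-SVP in the gas phase and the energies are given in electronic energy, unless something else is named; a barrier is counted from the minimum at the reactant end of the path. On the direction, the blind forecast that the methylideneamino member would have the lower barrier holds: the barrier in electronic energy above the minimum at the reactant end of the path at ωB97M-V/def2-TZVP//B3LYP-D3(BJ)/def2-SVP in the gas phase for the methylideneamino member, 58.3 kcal/mol, is lower than that for the methyl member, 59.6 kcal/mol. As for the size of the difference, the blind forecast of 3.0 kcal/mol for the gap by which the methylideneamino member would lie below the other, both barriers taken in electronic energy above the minimum at the reactant end of the path at ωB97M-V/def2-TZVP//B3LYP-D3(BJ)/def2-SVP in the gas phase, came out 1.7 kcal/mol too large, which counts as a hit. Stated from one member to the other, the barrier in electronic energy above the minimum at the reactant end of the path at ωB97M-V/def2-TZVP//B3LYP-D3(BJ)/def2-SVP in the gas phase of the methylideneamino member lies 1.3 kcal/mol below that of the methyl member.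

Now the two transition states. The changed group is on C4. The bond to ask about at the start is the one between C4 and C9: C4-C9 at the transition state of the methylideneamino member, 2.76 Å, is longer than that bond at the transition state of the methyl member, 2.39 Å. Next the hydrogen transfer, where O3-H6 at the transition state of the methylideneamino member, 1.35 Å, is longer than that bond at the transition state of the methyl member, 1.25 Å, and C6-H6 at the transition state of the methyl member, 1.34 Å, is longer than that bond at the transition state of the methylideneamino member, 1.27 Å.

Before any talk of progress or charge, a convention: charges are IAO charges and bond orders are Wiberg bond orders in the IAO basis, at B3LYP-D3(BJ)/def2-SVP. Within the methyl member, C6-H6 and O3-H6 are about equally far along at the transition state of the methyl member. Within the methylideneamino member, C6-H6 and O3-H6 are about equally far along at the transition state of the methylideneamino member, and at the transition state of the methylideneamino member, C4-C9 is further along than O3-H6. On overall position, the transition state is central in both members.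

Charges on the two carbons that part company come next. On one side, the charge on C4 at the transition state of the methyl member, 0.14 e, is more negative than that at the transition state of the methylideneamino member, 0.23 e; on the other, the charge on C9 at the transition state of the methylideneamino member, -0.44 e, is more negative than that at the transition state of the methyl member, -0.37 e. For the transferring hydrogen and its carbon, the two members are about the same in the charge on H6 and the charge on C6, all at the transition state. The end points differ too: the reaction energy in electronic energy between the minima at the two ends of the path at ωB97M-V/def2-TZVP//B3LYP-D3(BJ)/def2-SVP in the gas phase for the methyl member, 26.8 kcal/mol, is higher than that for the methylideneamino member, 24.8 kcal/mol.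

And the charge on the oxygen that takes up the hydrogen?

In this pair the lower barrier in electronic energy above the minimum at the reactant end of the path at ωB97M-V/def2-TZVP//B3LYP-D3(BJ)/def2-SVP in the gas phase goes with the more negative charge on O3 at the transition state.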